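Which bonds change in the step `O=[C:7]=[CH2:2].CC(C)(C)OC[CH:3]=[O:8]>>CC(C)(C)OC[C@H:3]1[CH2:2][C:7](=O)[O:8]1`, and what reaction energy does it carry?

Two molecules stand on the left. Ketene, `[CH2:2]=[C:7]=O`, carries two hydrogens on its terminal carbon C2, and its central carbon C7 bears the carbonyl oxygen. The aldehyde `CC(C)(C)OC[CH:3]=[O:8]` has one hydrogen on its carbonyl carbon C3, and next to C3 stands a methylene group that carries a tert-butoxy group. The step drawn here, read from left to right, is a [2+2] cycloaddition of a ketene with a carbonyl compound to a beta-lactone.

The reacting atoms are C2 and C7 of the ketene and C3 and O8 of the aldehyde's carbonyl group. One molecule stands on the right, `CC(C)(C)OC[C@H:3]1[CH2:2][C:7](=O)[O:8]1`, and it contains a four-membered ring. C2-C3 is a new bond, between the methylene carbon of the ketene and the aldehyde carbon. C7-O8 is the second new bond, between the central carbon of the ketene and the aldehyde oxygen. Two bonds form. The double bonds C2-C7 and C3-O8 each lose their second bond: C2-C7 drops to a single bond, and C3-O8 drops to a single bond. O8 and the carbonyl oxygen both stand on C7 in the product, an ester group inside the ring. C3 has four different groups on it in the product, and the drawing gives this stereocentre one configuration.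

Each reaction energy is the difference between the separate, relaxed molecules of the two sides: what the product side has, less what the reactant side has; geometries, harmonic frequencies and energies are all computed at B3LYP-D3(BJ)/def2-SVP in the gas phase; the class is one in which two molecules become one; each species counts as an ideal gas at 1 atm, 298.15 K. In electronic energy the reaction energy is -32.9 kcal/mol, in free energy -15.7 kcal/mol: this step's correction comes to +17.2 kcal/mol. The entropy term alone comes to +12.8 kcal/mol: the product is one molecule where two moved and turned freely, and that motion is now vibration; the remaining +4.4 kcal/mol of the correction comes from zero-point energy and thermal enthalpy. Whatever the class, over 22,021 computed steps in which two molecules become one, the largest with 28 non-hydrogen atoms, the corrections centre on a median of +18.1 kcal/mol, with four in five between +16.1 kcal/mol and +19.7 kcal/mol; for a similar step of a class not counted here: add 18.1 kcal/mol to its electronic reaction energy; margin 2.0 kcal/mol. That count is mostly of cycloadditions, though, and a whole class of any kind can lie outside its margin, often at about 15 kcal/mol. Within the class, over 383 counted steps, the correction has its median at +18.2 kcal/mol; +17.1 kcal/mol to +19.0 kcal/mol holds four of five; this step's own correction lies inside that range. On a further step of the class the estimate of the reaction energy in free energy is its electronic reaction energy plus 18.2 kcal/mol, give or take 1.1 kcal/mol, as far as that range reaches from the median; the two margins come from how far the corrections scatter; the error of the level itself is in neither. On this step, by the count of molecules alone, -32.9 kcal/mol plus 18.1 kcal/mol gives -14.8 kcal/mol, 0.9 kcal/mol from the computed -15.7 kcal/mol: inside the count's margin of 2.0 kcal/mol. By the class's rule the estimate is -32.9 kcal/mol plus 18.2 kcal/mol, or -14.7 kcal/mol: a gap of 1.0 kcal/mol to the computed -15.7 kcal/mol, inside that rule's margin of 1.1 kcal/mol; here the coarser rule comes nearer.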